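I begin with the drawing: `c1c(C(Nc2scc(n2)-c2ccc(cc2)F)=O)nc(c[n:5]1)Cl.[Cl:1][CH2:9]C(NC)=O>>c1cc(ccc1F)-c1nc(sc1)NC(c1nc(Cl)c[n+:5](c1)[CH2:9]C(NC)=O)=O.[Cl-:1]`. The substrate holds a six-membered ring with two nitrogen atoms. N5 is one of these nitrogens. Both ring neighbours of N5 are carbons that carry hydrogen. One atom further round, one neighbour leads to a carbon bearing the amide group, and the other leads to a carbon bearing a ring chlorine. The amide nitrogen links to a five-membered ring holding sulfur and nitrogen, and that ring bears a fluorophenyl group. In the chloroacetamide, C9 is a methylene carbon. It carries Cl1 and sits next to a carbonyl carbon, whose amide nitrogen bears a methyl group.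

The change drawn is a halide displacement at carbon by the ring nitrogen of a pyridine-type ring.

Now I list the changes. N5-C9 forms. C9-Cl1 breaks. Both bonds meet at C9. The product shows a formal positive charge on N5, and Cl1 appears as chloride. The ring chlorine stays on its carbon, so I set it aside.

What are the lengths of the two bonds? I take the reactant picture for the bond that breaks: the chloroacetamide has a C9-Cl1 length of 1.79 Å at the reactant end of the path. The transition state shows lengths of 1.87 Å for N5-C9 and 2.41 Å for C9-Cl1 in the transition state. The product has an N5-C9 length of 1.48 Å in the path's last minimum.

Lengths alone are one measure, and I want a second. A note on terms: GFN2-xTB provided charges and Wiberg bond orders. How strong is each bond at the transition state? I read a bond order of 0.47 for N5-C9 at the saddle point, beside a bond order of 0.40 for C9-Cl1.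

Which partner gives electrons? The substrate has given up charge at the saddle point. The chloroacetamide has taken up charge at the saddle point.

One question remains: what is the barrier? I fix the terms now: the zero is the complex of the two partners, with gas-phase free energy (low modes treated after Grimme, at 298 K and 1 atm), except where stated. OrbMol v2 (a neural network potential) provided both energies and geometries. The calculation shows a barrier that comes to 41.3 kcal/mol. One initial conformer stands behind the barrier. The potential approximates ωB97M-V in def2-TZVPD.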